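The question is which bonds change in the step `COC(=O)[N-:7]/[N+:6](C)=[N:4]/C.N#C[C:8](C#N)=[CH2:1]>>COC(=O)[N:7]1[N:6](C)[N:4](C)[C:8](C#N)(C#N)[CH2:1]1`, how far its barrier differs between two kinds of calculation, and how it stands among the steps of its class. The bonds to be made are N4-C8 and N7-C1; in the same step N4-N6 drops to a single bond and C8-C1 drops to a single bond.

As drawn, from left to right, this step is a 1,3-dipolar cycloaddition of an azimine to an alkene.

The azimine `C/[N:4]=[N+:6](\C)[N-:7]C(=O)OC` is an open chain of three nitrogen atoms, joined in the order N7, N6, N4. N7 is one end of the chain: it carries the formal negative charge and is bonded to the carbonyl carbon of a methyl ester group. N6 is the central atom: it carries the formal positive charge and a methyl group, and it holds the double bond of the chain, the one to N4. N4 is the other end of the chain and bears a methyl group of its own.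

The alkene `[CH2:1]=[C:8](C#N)C#N` has two unlike ends. C1 is a methylene end with two hydrogens. C8 bears two cyano groups and no hydrogen.

The new bonds join the ends of the chain to the ends of the alkene: N4, the end with the methyl group, bonds to C8, the carbon with the cyano groups, and N7, the end with the ester group, bonds to C1. The product `COC(=O)[N:7]1[CH2:1][C:8](C#N)(C#N)[N:4](C)[N:6]1C` holds a new five-membered ring of three adjacent nitrogens and two carbons. The formal charges are gone, each ring nitrogen has three single bonds, and C8 is now a carbon with four substituents and no hydrogen.

Barriers from the complex of the two partners, in electronic energy, in the gas phase, on geometries optimised at B3LYP-D3(BJ)/def2-SVP. At B3LYP/def2-SVP the saddle point lies 3.1 kcal/mol below the separated molecules and above the complex to which they first bind, 6.7 kcal/mol below them: the barriers here count from that complex. One caution: in a basis of this size each partner borrows the other's basis functions once the two are close, which lowers the complex and the transition state by a few kcal/mol against the separated molecules (basis-set superposition). The barrier of this step: 3.6 kcal/mol at B3LYP/def2-SVP; 2.8 kcal/mol at B3LYP-D3(BJ)/def2-SVP; the move, -0.8 kcal/mol. Its class, 186 steps computed alike, has a median of -2.9 kcal/mol for that change, with eight of ten from -3.9 kcal/mol to -1.4 kcal/mol: this step lies over the upper end of that span. The barrier at B3LYP/def2-SVP with the class's median added came within 1.5 kcal/mol of the barrier at B3LYP-D3(BJ)/def2-SVP in eight of ten or more of these steps: allow for as much on a next step of the class. This step's own sum, 0.7 kcal/mol, misses its barrier at B3LYP-D3(BJ)/def2-SVP by 2.1 kcal/mol: more than the allowance; with nothing added the two barriers lie 0.8 kcal/mol apart; this step is itself among the 186 steps counted.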